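Question: what does "the barrier" of the rearrangement of `C=CCOC(=C)c1ccc(C)cc1` to `C=CCCC(=O)c1ccc(C)cc1` through its boat-shaped saddle point amount to, and how does the number depend on the way it is quoted?

Start with the drawn structures, `Cc1ccc([C:6]([O:2][CH2:4][CH:5]=[CH2:3])=[CH2:9])cc1>>Cc1ccc([C:6](=[O:2])[CH2:9][CH2:3][CH:5]=[CH2:4])cc1`. C6 carries three things: the para-methylphenyl ring, the ether oxygen O2 and the terminal methylene C9. O2 is joined through the methylene C4 to the vinyl unit made of C5 and C3. The two open ends of the chain are C9 and C3. C9-C3 forms and O2-C4 breaks. C6-O2 rises to a double bond, and C4-C5 rises to a double bond. C9-C6 drops to a single bond, and C5-C3 drops to a single bond. The reacting atoms form a ring of six atoms at the transition state, and its shape is a boat.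

The forecaster reasoned that C6 takes on partial positive character as the oxygen pulls away. It reasoned that the aryl ring on C6 steadies this, so the barrier should lie somewhat below that of an ether without the ring. The forecaster assumed that a boat costs more than a chair, and it expected this penalty to be only partly offset by the aryl group. For the reaction energy, the forecaster argued that a carbonyl group and an added carbon-carbon single bond replace weaker bonding, and it thought that conjugation of the new ketone with the ring would add to the release.

A convention is needed before any energy is quoted: energies are given in electronic energy at ωB97M-V/def2-TZVP//B3LYP-D3(BJ)/def2-SVP in the gas phase, unless something else is named, and a barrier is counted from the reactant at its lowest located minimum. For this saddle point the calculation gives a 34.2 kcal/mol barrier in electronic energy above the reactant at its lowest located minimum at ωB97M-V/def2-TZVP//B3LYP-D3(BJ)/def2-SVP in the gas phase. On the height of the climb, the blind forecast of 34.0 kcal/mol for the barrier in electronic energy above the reactant at its lowest located minimum at ωB97M-V/def2-TZVP//B3LYP-D3(BJ)/def2-SVP in the gas phase lies 0.2 kcal/mol under the calculated value and counts as a hit. The two sides of the equation are separated by a reaction energy in electronic energy between the separate, relaxed molecules of the two sides at ωB97M-V/def2-TZVP//B3LYP-D3(BJ)/def2-SVP in the gas phase that comes to -21.3 kcal/mol. The blind forecast of -22.0 kcal/mol for the reaction energy in electronic energy between the separate, relaxed molecules of the two sides at ωB97M-V/def2-TZVP//B3LYP-D3(BJ)/def2-SVP in the gas phase lies 0.7 kcal/mol under the calculated value and counts as a hit.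

Next, the starting point of the count. Followed back from the saddle point, the path ends in a minimum of its own, and from there one finds a 33.0 kcal/mol barrier in electronic energy above the minimum at the reactant end of the path at ωB97M-V/def2-TZVP//B3LYP-D3(BJ)/def2-SVP in the gas phase.

Then the level of theory: on the geometries optimised at B3LYP-D3(BJ)/def2-SVP, the saddle point's and those of the minima on both sides, the barrier in electronic energy above the reactant at its lowest located minimum in the gas phase comes to 28.6 kcal/mol at B3LYP-D3(BJ)/def2-SVP, 26.6 kcal/mol at B3LYP-D3(BJ)/6-31G(d), 34.9 kcal/mol at M06-2X/6-31G(d), 35.3 kcal/mol at ωB97X-D/def2-SVP and 34.2 kcal/mol at ωB97M-V/def2-TZVP. Against the level of the geometry itself, in electronic energy in the gas phase, the change from B3LYP-D3(BJ)/def2-SVP to B3LYP-D3(BJ)/6-31G(d)//B3LYP-D3(BJ)/def2-SVP lowers the barrier, counted from the reactant at its lowest located minimum, by 2.0 kcal/mol. With another functional, in electronic energy in the gas phase, the change from B3LYP-D3(BJ)/def2-SVP to M06-2X/6-31G(d)//B3LYP-D3(BJ)/def2-SVP raises the barrier, counted from the reactant at its lowest located minimum, by 6.3 kcal/mol. With a third, in electronic energy in the gas phase, the change from B3LYP-D3(BJ)/def2-SVP to ωB97X-D/def2-SVP//B3LYP-D3(BJ)/def2-SVP raises the barrier, counted from the reactant at its lowest located minimum, by 6.7 kcal/mol.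

The medium comes at the end. For acetonitrile, going from the gas phase to a conductor-like polarizable continuum model of acetonitrile at B3LYP-D3(BJ)/def2-SVP, in electronic energy, lowers the barrier, counted from the reactant at its lowest located minimum, by 1.3 kcal/mol, and going from the gas phase to the SMD (solvation model based on density) continuum model of acetonitrile at B3LYP-D3(BJ)/def2-SVP, in electronic energy, lowers the barrier, counted from the reactant at its lowest located minimum, by 1.2 kcal/mol. For toluene, going from the gas phase to a conductor-like polarizable continuum model of toluene at B3LYP-D3(BJ)/def2-SVP, in electronic energy, moves the barrier, counted from the reactant at its lowest located minimum, by 0.7 kcal/mol, which counts as about the same, and going from the gas phase to the SMD (solvation model based on density) continuum model of toluene at B3LYP-D3(BJ)/def2-SVP, in electronic energy, moves the barrier, counted from the reactant at its lowest located minimum, by 0.8 kcal/mol, which counts as about the same.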